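The step is drawn with its reacting atoms at one edge of a pyridine ring: `COC(=O)Oc1cc[n:8][c:6]([N:7]=[N+:1]=[N-:3])c1>>COC(=O)Oc1cc[n:8]2[c:6](c1)[n:7][n:1][n:3]2`. The step drawn here, read from left to right, is an azide-tetrazole ring closure. On the left stands a pyridine with two substituents. The ring nitrogen N8 has two ring neighbours and bears no substituent. C6, bonded directly to N8, bears the azido group through N7; the three nitrogens of that group are N7, N1 and N3 in that order, with a formal positive charge on N1 and a formal negative charge on the terminal N3. The methyl carbonate group is bonded through oxygen to the ring carbon opposite N8. On the right stands one fused bicyclic molecule with no formal charges: the six-membered ring of the reactant shares C6 and N8 with a five-membered ring made up of N8, C6, N7, N1 and N3. The new bond is N8-N3, which joins the terminal azide nitrogen to the ring nitrogen and closes that ring, and N8 has three ring bonds in the product. No bond is lost between any two atoms. C6-N7, single as drawn in the reactant, gains double-bond character. N1-N3, drawn double in the reactant, is a bond of the five-membered ring in the product. Reaction energies are differences between the reactant and the product, each at its lowest located minimum; the two levels differ in how the energy is computed, not in the structures: the geometries are those of B3LYP-D3(BJ)/def2-SVP; electronic energies in the gas phase are used throughout. From B3LYP/def2-SVP to B3LYP-D3(BJ)/def2-SVP this step's reaction energy goes from 2.7 kcal/mol to 1.9 kcal/mol: a shift of -0.8 kcal/mol. For this class (401 counted steps), the median shift is -0.8 kcal/mol, with eight of ten between -1.2 kcal/mol and -0.3 kcal/mol; among those counted, this step lies inside that span. With a further step of this class in hand, the estimate of the reaction energy at B3LYP-D3(BJ)/def2-SVP is the value at B3LYP/def2-SVP less 0.8 kcal/mol, allowing 0.5 kcal/mol, as far as that span reaches from the median; the margin is on the shift between the two levels alone, not on how accurate either level is. Worked on this step, 2.7 kcal/mol less 0.8 kcal/mol makes 1.9 kcal/mol: the value at B3LYP-D3(BJ)/def2-SVP, to the tenth. With the geometries unchanged, a better level, ωB97M-V/def2-TZVP, gives this step a reaction energy of -3.5 kcal/mol. In electronic energy the step is therefore downhill, not uphill.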